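Which groups sit on or next to the reacting atoms? The step as drawn is `C[Si](C)(C)[C:4]1=[C:1](C#N)[C@H:8]2O[C@@H:7]1[CH:2]=[CH:5]2>>C[Si](C)(C)[c:4]1[c:1](C#N)[cH:8]o[cH:7]1.[CH:5]#[CH:2]`.

As drawn, from left to right, this step is a retro-Diels-Alder loss of an alkyne from a 7-oxanorbornadiene to a furan.

What is the molecule on the left? It is a single bicyclic structure, `C[Si](C)(C)[C:4]1=[C:1](C#N)[C@H:8]2O[C@@H:7]1[CH:2]=[CH:5]2`. C7 and C8 are its bridgehead carbons, each carrying one hydrogen, and an oxygen atom links them. The doubly bonded pair C2 and C5, with one hydrogen on each carbon, forms a second link, with C2 on C7 and C5 on C8. The doubly bonded pair C1 and C4 forms the remaining link, with C4 on C7 and C1 on C8.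

What stands next to the bridgeheads on that remaining link? C1, the neighbour of C8, bears the cyano group. C4, the neighbour of C7, bears the trimethylsilyl group.

What stands on the right? There are two molecules. One is the furan `C[Si](C)(C)c1cocc1C#N`, a five-membered ring with one oxygen atom. The other is acetylene `[CH:5]#[CH:2]`, made up of C2 and C5.

Which bonds are gone, and which are new? C8-C5 breaks, and C7-C2 breaks. No new bond joins two atoms that were apart on the left. C1-C4 drops to a single bond. C8-C1 rises to a double bond, and C4-C7 rises to a double bond. C2-C5 rises to a triple bond.

A single level serves throughout, B3LYP-D3(BJ)/def2-SVP in the gas phase, for geometries and harmonic frequencies too; each reaction energy is the difference between the separate, relaxed molecules of the two sides: what the product side has, less what the reactant side has; in this class one molecule becomes two; each species counts as an ideal gas at 1 atm, 298.15 K.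

The electronic reaction energy of this step, 15.4 kcal/mol, becomes 0.8 kcal/mol in free energy: the correction amounts to -14.6 kcal/mol.

By itself the entropy term is -12.0 kcal/mol: each of the two products has translation and rotation of its own, where the one reactant had a single share; beside the entropy term stands -2.6 kcal/mol of zero-point energy and thermal enthalpy.

Whatever the class, over 8,144 computed steps in which one molecule becomes two, the largest with 24 non-hydrogen atoms, the median correction is -15.1 kcal/mol, four in five from -17.1 kcal/mol to -13.3 kcal/mol; so a step of no known class is estimated by its electronic reaction energy less 15.1 kcal/mol, with 2.0 kcal/mol as the margin. That margin comes from the steps counted, most of which lose a small molecule, and does not hold for every class: many steps that split a molecule take off about 18 kcal/mol.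

The 242 steps counted for this class have their median correction at -15.6 kcal/mol, and four in five of the corrections lie between -17.3 kcal/mol and -14.8 kcal/mol; this step lies over that range.

To estimate the reaction energy in free energy of a further step of this class, take 15.6 kcal/mol off its electronic reaction energy and allow 1.7 kcal/mol, that range's farthest reach from its median; the two margins come from how far the corrections scatter; the error of the level itself is in neither.

For this step the count of molecules alone leads to 0.3 kcal/mol, the calculation to 0.8 kcal/mol: a gap of 0.5 kcal/mol, inside the count's margin of 2.0 kcal/mol.

With the class known, 15.4 kcal/mol less 15.6 kcal/mol comes to -0.2 kcal/mol, which leaves 1.0 kcal/mol to the computed 0.8 kcal/mol, inside the class's margin of 1.7 kcal/mol; of the two the rule by the count of molecules lands nearer; a step beyond the end of the class's range that lies nearer the median can still lie inside the class's margin, which is that range's longer side.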